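The forecaster thought first of a cycloaddition in one transition state, in which a furan ring supplies four carbons and an alkene supplies two. Before going on I fix the names for my own later use: partner A is `CO[c:2]1[cH:8][cH:7][cH:1]o1`, which bears C1, C2, C7 and C8, and partner B is `C/[CH:5]=[CH:4]/C#N`, which bears C4 and C5. Reading the drawn structures, C2 carries the methoxy group, C1 is the ring carbon on the other side of the ring oxygen and has only a hydrogen, C4 carries the cyano group and C5 carries the methyl group. C2-C5 forms and C1-C4 forms, so the oxygen of the five-membered ring ends up bridging the new carbon ring in the product `CO[C@@:2]12[CH:8]=[CH:7][C@@H:1](O1)[C@H:4](C#N)[C@H:5]2C`. As drawn, C8-C7 rises to a double bond. C2-C8 drops to a single bond, C7-C1 drops to a single bond and C5-C4 drops to a single bond.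

Now the reasoning from the structures alone. The forecaster reasoned that the methoxy group pushes electron density across the ring toward C1, so that C1 should be the more nucleophilic end. The forecaster thought that the cyano group makes the alkene electron-poor, with the larger acceptor coefficient expected on C5. The pairing at hand joins C1 to C4 and C2 to C5, and the forecaster judged this to be the less matched way round. It would also bring two substituted carbons together. From both points the forecaster expected a barrier somewhat above that of the matched isomer. For the position along the path, the forecaster argued that the furan gives up its ring stabilisation and that the bridged product should be only slightly below the reactants. The saddle point was therefore expected to be neither early nor late but central. For the lengths, the forecaster pictured a moderately uneven closure. C1-C4 was expected to be the shorter contact, starting from the nucleophilic carbon, and C2-C5 was expected to be clearly the longer one.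

On to the computed saddle point, geometry before energy. The reacting atoms form a ring of six atoms, and the approach is endo. The optimised structure has C2-C5 at 2.10 Å at the transition state. For this contact, the forecast of 2.40 Å for C2-C5 is 0.30 Å longer than the calculated value. The other new bond comes out as C1-C4 at 2.14 Å. The forecast of 2.20 Å for C1-C4 is 0.06 Å longer than the calculated value and counts as a hit. Side by side, C1-C4 at the transition state, 2.14 Å, is longer than C2-C5, 2.10 Å. At the far end the two bonds settle at C2-C5 at 1.57 Å at the product end of the path and C1-C4 at 1.58 Å.

How do the bond orders look at that point? A note on definitions: by bond order is meant the Wiberg bond order in the IAO basis, by charge the IAO charge, at B3LYP-D3(BJ)/def2-SVP. In these terms the bond order of C2-C5 at the transition state, 0.43, and that of C1-C4, 0.41, are about the same. Within the old pi system I find a C8-C7 bond order of 1.60 at the transition state and a C5-C4 bond order of 1.33. As a share of the whole change, C2-C5 has made 47% of its change in bond order, and C1-C4 has made 44% of its change in bond order. The calculation also reports a synchronicity of 0.98 at the transition state, and along the path C2-C5 and C1-C4 change together. Where the saddle point lies on the path: the blind forecast that the transition state would be central holds: the saddle point is central.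

Electron flow between the two molecules is worth a line. Partner A has given up 0.18 e of charge at the transition state. On the orbital side, the gap from the HOMO of partner B to the LUMO of partner A at B3LYP-D3(BJ)/def2-SVP, 8.3 eV, is larger than the gap from the HOMO of partner A to the LUMO of partner B at B3LYP-D3(BJ)/def2-SVP, 4.1 eV.

Finally the energies. The convention for my notes: the level is B3LYP-D3(BJ)/def2-TZVP//B3LYP-D3(BJ)/def2-SVP in the gas phase and the energies are given in electronic energy with zero-point energy, unless something else is named; a barrier is counted from the separated molecules. Splitting the electronic barrier into its parts, the electronic distortion energy of partner A at B3LYP-D3(BJ)/def2-SVP in the gas phase, 25.7 kcal/mol, is larger than that of partner B, 17.1 kcal/mol. Against that cost stands an electronic interaction energy of -24.0 kcal/mol between the two distorted partners at the transition state at B3LYP-D3(BJ)/def2-SVP in the gas phase. The overall balance of the step is a reaction energy of -2.7 kcal/mol in electronic energy with zero-point energy between the separate, relaxed molecules of the two sides at B3LYP-D3(BJ)/def2-TZVP//B3LYP-D3(BJ)/def2-SVP in the gas phase. The climb to the saddle point comes out as a 24.4 kcal/mol barrier in electronic energy with zero-point energy above the separated molecules at B3LYP-D3(BJ)/def2-TZVP//B3LYP-D3(BJ)/def2-SVP in the gas phase. On that number, the blind forecast of 21.0 kcal/mol for the barrier in electronic energy with zero-point energy above the separated molecules at B3LYP-D3(BJ)/def2-TZVP//B3LYP-D3(BJ)/def2-SVP in the gas phase lies 3.4 kcal/mol under the calculated value. For steps of this kind the more reliable ωB97M-V/def2-TZVP puts the reaction energy about 10 kcal/mol lower than B3LYP-D3(BJ)/def2-TZVP does, which would make it about -13 kcal/mol with zero-point energy for this step.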